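`C/[CH:7]=[C:6](C(F)(F)F)/[CH:1]=[CH:4]\[CH3:3]`

H3-C7 has to form and H3-C3 has to break in the step drawn as `C/[CH:7]=[C:6](C(F)(F)F)/[CH:1]=[CH:4]\[CH3:3]>>C[CH2:7]/[C:6](C(F)(F)F)=[CH:1]\[CH:4]=[CH2:3]`. Read the drawing atom by atom and take none of it on trust. On the left, C3 is a methyl carbon that holds H3 and is bonded to C4; C4 and C1 share a double bond; C1 is joined to C6, which carries the trifluoromethyl group; C6 and C7 share a double bond; and C7 bears a methyl group. On the right, the former H3 stands on C7, C7 still bears its methyl group, and C3 is a methylene end. The carbon chain must answer for that move: C3-C4 rises to a double bond, C1-C6 rises to a double bond, C4-C1 drops to a single bond and C6-C7 drops to a single bond.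

The step drawn here, read from left to right, is a [1,5]-sigmatropic hydrogen shift.

A name settles nothing; the hydrogen has to be followed from C3 to C7. Any energy needs a stated yardstick: unless something else is named, barriers are counted from the minimum at the reactant end of the path and given in electronic energy, in the gas phase, at B3LYP-D3(BJ)/def2-SVP. Any talk of bonds needs one too: the bond orders are of Wiberg's kind, in the IAO basis and the charges are IAO charges.

What do H3-C7 and H3-C3 measure near the start of the stretch in which they change, and what energy does that point carry? 2% of the way along the stretch of the path in which the bonds change, the electronic energy at B3LYP-D3(BJ)/def2-SVP in the gas phase lies 14.6 kcal/mol above the minimum at the reactant end of the path; H3-C7 measures 2.02 Å (bond order 0.05), H3-C3 measures 1.11 Å (0.90).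

Now the crest: where on the way does the transition state lie? The transition state lies at 44% of the stretch of the path in which the bonds change.

How high is that crest? The calculation finds a barrier of 33.0 kcal/mol at B3LYP-D3(BJ)/def2-SVP in the gas phase, in electronic energy, above the minimum at the reactant end of the path. Beside it stands a barrier of 37.6 kcal/mol at ωB97M-V/def2-TZVP//B3LYP-D3(BJ)/def2-SVP in the gas phase, in electronic energy, above the minimum at the reactant end of the path.

How far have the two bonds to H3 come at that crest? At the transition state the two forming and breaking bonds stand, on average, at 50% of their change in bond order; under 40% counts as early and over 60% as late, so it is central; the per cent of the stretch measures something else, the place on the way.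

Is one of them in front there? At the transition state, H3-C3 and H3-C7 are about equally far along.

And along the whole path, do H3-C3 and H3-C7 change together, or one after the other? Along the path H3-C3 and H3-C7 change together.

A sceptic wants that checked bond by bond: at what point does each bond reach the middle of its change? H3-C3 reaches half of its change at 43% of the stretch of the path in which the bonds change, and H3-C7 reaches half of its change at 45% of that stretch.

And toward the far end of the stretch, what is left of H3-C3, and what has H3-C7 become? 93% of the way along the stretch of the path in which the bonds change, the electronic energy at B3LYP-D3(BJ)/def2-SVP in the gas phase lies 15.4 kcal/mol above the minimum at the reactant end of the path; H3-C7 measures 1.11 Å (bond order 0.88), H3-C3 measures 2.00 Å (0.05).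

The point at 93% of that stretch is not the path's end: its energy stands 14.0 kcal/mol above the minimum at the product end of the path. The calculation gives a 1.4 kcal/mol reaction energy at B3LYP-D3(BJ)/def2-SVP in the gas phase, in electronic energy, between the minima at the two ends of the path.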